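How far along its path does the saddle point lie when this bridged ring system gives up an alkyne, and does this step go with the others of its class?

Let us begin at the reactant end of the path, before any bond has started to change, and read the step off its structures. As drawn, the whole reaction is `FC(F)(F)[C:9]1=[C:5](C(F)(F)F)[C@@:7]2(c3ccncc3)O[C@@H:4]1[CH:6]=[CH:8]2>>FC(F)(F)[C:9]#[C:5]C(F)(F)F.c1cc(-[c:7]2o[cH:4][cH:6][cH:8]2)ccn1`.

As drawn, from left to right, this step is a retro-Diels-Alder loss of an alkyne from a 7-oxanorbornadiene to a furan.

The reactant is `FC(F)(F)[C:9]1=[C:5](C(F)(F)F)[C@@:7]2(c3ccncc3)O[C@@H:4]1[CH:6]=[CH:8]2`, and it helps to take it apart atom by atom. C7 and C4 are the two bridgehead carbons, and three bridges run between them. One bridge is a single oxygen atom. Another is the pair C5 and C9, joined by a double bond. The third is the pair C8 and C6, also joined by a double bond. Count round the carbons alone and you find a six-membered ring: C7, C5, C9, C4, C6, C8. Count through the oxygen and you find two five-membered rings, one for each two-carbon bridge.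

Now look at what sits on the reacting atoms. C5 and C9 each carry a trifluoromethyl group, one at either end of their double bond. C7 carries a pyridine ring, joined through the ring carbon opposite the nitrogen, and it also holds the bridging oxygen. C4 holds that same oxygen and carries a hydrogen atom. C6 and C8 carry one hydrogen atom each. The two bridgeheads differ as drawn: a pyridine ring on C7, a hydrogen atom on C4.

Next, follow the bonds. Two bonds break and none forms. C7-C5 breaks, and C4-C9 breaks. These two cuts release the pair C5 and C9 with its trifluoromethyl groups as one product, `FC(F)(F)[C:9]#[C:5]C(F)(F)F`, in which C9-C5 rises to a triple bond. The other product is `[cH:6]1[cH:4]o[c:7](-c2ccncc2)[cH:8]1`, a furan that keeps the pyridine ring on C7, the ring carbon next to the oxygen. Within this five-membered ring, C7-C8 rises to a double bond, C6-C4 rises to a double bond, and C8-C6 drops to a single bond. The oxygen stays bonded to both bridgehead carbons from one end of the reaction to the other.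

At B3LYP-D3(BJ)/def2-SVP in the gas phase: electronic energies, counted from the minimum at the reactant end of the path; a bond's progress is the share made of its change in Wiberg bond order between the path's two ends. 28.8 kcal/mol is the barrier, +11.0 kcal/mol the reaction energy. At the saddle point C7-C5 measures 2.33 Å (bond order 0.28) and C4-C9 measures 2.02 Å (bond order 0.44). 62%: so far, on the mean, the two breaking bonds have come at the saddle point; over 90 steps of the class, computed alike, the median is 60%, and the middle eight tenths run from 59% to 62%: this step lies at the upper edge of that span, within a point of its end. Up to a reaction energy of +11.2 kcal/mol, their median, these steps make up the less uphill half, with saddle points at a median of 60%; the other half at 61%: within a point of each other: in this class the two halves do not part; this step is of the less uphill half. Three classes computed alike, in the order of their median reaction energies, each with that median and with the median of how far the bonds have come at its saddle points: 233 steps of the kind a 1,3-dipolar cycloaddition of a diazo compound to an alkyne: -44.0 kcal/mol, 27%; 342 steps of the kind a [2+2] cycloaddition of a ketene with a carbonyl compound to a beta-lactone: -30.7 kcal/mol, 34%; this step's own class, 90 steps: +11.2 kcal/mol, 60%. Eight of ten or more of the steps of this step's class keep within 2 points of its median; allow for as much on a next step of the class. With the geometries unchanged, a better level, ωB97M-V/def2-TZVP, gives this step a barrier of 35.9 kcal/mol and a reaction energy of +17.3 kcal/mol. At ωB97M-V/def2-TZVP the median reaction energy for this step's class would be about +14 kcal/mol in place of +11.2 kcal/mol.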